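Every bond stays in place on either side of this step, and the start and the end are drawn alike. Here is the molecule.

`c1(-c2c(C([N:6]3[CH2:3][CH2:1][CH2:4][CH2:2][C@H:5]3[CH2:7]n3ccc4c(c3=O)cccc4O)=O)nc(s2)C)ccc(cc1)F`

I read the moving part off the drawing: C3-C1-C4-C2-C5-N6. N6 is bonded to C3, and that bond closes the ring. N6 also carries a carbonyl, which leads to a thiazole bearing a fluorophenyl group. C5 carries C7, a methylene bonded to the ring nitrogen of a hydroxy isoquinolone. The motion is a piperidine ring passing out of its chair. My numbers all come from the same place. The neural network potential OrbMol v2 supplied structures and energies.

The forecaster saw the amide nitrogen N6 as close to planar, its lone pair delocalised into the carbonyl, and reasoned that a ring already flattened there would build up less torsional strain on leaving the chair than a plain cyclohexane ring does. The forecaster took the same planarity as the reason for the starting geometry: an equatorial C7 would clash with the carbonyl oxygen or the thiazole substituent in the amide plane, while an axial C7 stayed clear of it. In the twist-boat, the forecaster reasoned, C7 could sit pseudo-axial and keep most of that relief, and the amide could stay close to planar without rotating. The forecaster then trimmed the intrinsic penalty of a twist-boat, judging that the planar nitrogen removed some eclipsing and that twisting partly relieved the contacts of the C5 substituent with the hydrogens on C3 and C4. Against this the forecaster set the folding of the isoquinolone group onto the fluorophenyl thiazole through dispersion, a contact the twist might loosen a little. The remote hydroxyl was judged to play no role. The forecaster concluded that the end state lay somewhat above the start, over a barrier somewhat below that of cyclohexane.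

I turn to the calculation. The chair is the one in which C7 on C5 is axial. The path starts from this chair, which need not be the lower one. The ring begins as a chair and finishes as a twist-boat. I track the ring first. The total pucker of the ring goes from 0.53 Å in the chair to 0.52 Å at the saddle and to 0.71 Å in the twist-boat. Then I check the amide end. The sum of the three bond angles at N6 moves from about 360° through 360° in the transition structure to about 360°.

Energies come next. The scale is gas-phase electronic energy, from the first minimum. I read off a barrier of 8.5 kcal/mol. The path was traced from one initial conformer. The step ends 4.0 kcal/mol above its start. The twist-boat then faces a barrier of 4.5 kcal/mol for the way back. The potential stands in for ωB97M-V in def2-TZVPD. I also mark where my path ends. The inverted chair lies beyond this step and was not computed.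

Now I hold the forecast up to these values. On the barrier the forecaster said 9.5 kcal/mol, which is 1.0 kcal/mol too high. For the end minus the start the forecast was 3.5 kcal/mol, 0.5 kcal/mol too low.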